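`C[N:9]=[N+:1]=[N-:5].COC(C[C:4]#[CH:3])OC`

Which bonds have to be made between N9, C4, N5 and C3 in `C[N:9]=[N+:1]=[N-:5].COC(C[C:4]#[CH:3])OC>>COC(C[c:4]1[n:9](C)[n:1][n:5][cH:3]1)OC`, and which have to be broken? As drawn, from left to right, this step is a 1,3-dipolar cycloaddition of an azide to an alkyne. Take the left side first. You have methyl azide, a chain of three nitrogens: N9 carries the methyl group and is double-bonded to N1, N1 carries the formal positive charge and is double-bonded to N5, and N5 carries the formal negative charge. Its partner is a terminal alkyne: C3 bears a hydrogen and is triple-bonded to C4, and C4 bears a methylene group that leads on to an acetal carbon with two methoxy groups. What is new on the right? N9-C4 forms, and N5-C3 forms. And what is gone? No atom leaves its partner, yet the triple bond between C4 and C3 is gone, and so are the two double bonds and the two formal charges of the azide chain. The right side is one molecule, a triazole, whose five-membered ring runs through N9, N1, N5, C3 and C4. Where do the groups stand? The methyl group stands on N9, the methylene group with its acetal on the neighbouring C4, and the hydrogen on C3. Both levels are run on one set of geometries, from B3LYP-D3(BJ)/def2-SVP; each reaction energy is taken between the separate, relaxed molecules of the two sides; the energies are electronic, in the gas phase. This step's reaction energy reads -73.8 kcal/mol at M06-2X/def2-TZVP and -77.2 kcal/mol at ωB97M-V/def2-TZVP: a shift of -3.4 kcal/mol. In this class, with 427 steps counted, the same change of level shifts the reaction energy by -3.5 kcal/mol in the median, by -4.5 kcal/mol to -3.1 kcal/mol in eight of ten; among those counted, this step lies inside that span. As to a further step of the class, the estimate of the reaction energy at ωB97M-V/def2-TZVP is the value at M06-2X/def2-TZVP less 3.5 kcal/mol, give or take 1.0 kcal/mol, as far as that span reaches from the median; it is the shift's spread that the margin measures: how near either level comes to the true value is another matter. This step by the rule: -73.8 kcal/mol less 3.5 kcal/mol comes to -77.3 kcal/mol, where ωB97M-V/def2-TZVP gives -77.2 kcal/mol; the difference, 0.1 kcal/mol, is inside the margin.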